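Student: How high is the barrier when the amidine carbon in `[H]/N=C(\N)N(C)C(=C)C` changes its place from nitrogen to carbon, and how does the transition state look?

Tutor: Let us begin with what a forecaster could see, and what not. It had the two drawn structures, the list of bonds that change, the level and the medium. It had no number of the calculation. The labelled reaction is `[H]/N=[C:1](\N)[N:3](C)[C:2](C)=[CH2:7]>>[H]/N=[C:1](\N)[CH2:7]/[C:2](C)=[N:3]/C`. In the reactant C1 is bonded to N3, and N3 is bonded to C2, which carries a methyl group and a double bond to C7. In the product C1 is bonded to C7. Between the two pictures C1-C7 forms and N3-C1 breaks. N3-C2 rises to a double bond, and C2-C7 drops to a single bond. C1, N3, C2 and C7 make up a ring of four atoms at the transition state.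

The forecaster reasoned that a shift through a ring of four atoms should carry an orbital penalty, so the barrier was expected to be high. It thought that some of this cost would be softened. The forecaster argued that C1 could tolerate positive charge as its bond to N3 loosens, and that C7 should be a good nucleophilic partner. It reasoned that the methyl group on C2 would stabilise charge developing there. For the geometry, the forecaster pictured the amidine fragment partly detached from N3 and partly attached to C7. It expected the tight ring to force both partial bonds to be long. The forecaster concluded that bond making and bond breaking should be about equally advanced, so the transition state was expected to be central.

Now to the calculation, with the geometry to begin with. The saddle point shows lengths of 1.99 Å for C1-C7 and 1.55 Å for N3-C1 at the transition state. To say how far the bonds have changed we need a convention: the charges are IAO charges and the bond orders are of Wiberg's kind, in the IAO basis, at B3LYP-D3(BJ)/def2-SVP on the data set's geometries. On the new bond, C1-C7 has made 49% of its change in bond order at the transition state. On the old bond, N3-C1 has made 30% of its change in bond order. Side by side: at the transition state, N3-C1 is less advanced than C1-C7. As a mean, the two forming and breaking bonds have made 40% of their change in bond order on average at the transition state. The other two ring bonds show an N3-C2 bond order of 1.61 and a C2-C7 bond order of 1.13. The charges come out as 0.34 e on C1 and -0.48 e on C7.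

The energies need a convention too: unless something else is named, an energy here is an electronic energy at B3LYP-D3/TZVP in the gas phase, and a barrier is counted from the reactant as the data set optimised it on its own. The saddle point and the energies, at B3LYP-D3/TZVP, come from the RGD1 data set, which assigned the saddle point to this reaction with a trained classifier and reports no path followed from it at a DFT level; ours, on the data set's geometries, are the bond orders and charges, at B3LYP-D3(BJ)/def2-SVP. For the forward step the calculation gives a 61.4 kcal/mol barrier in electronic energy at B3LYP-D3/TZVP in the gas phase (above the reactant as the data set optimised it on its own). Between the two sides it gives a -5.5 kcal/mol reaction energy in electronic energy at B3LYP-D3/TZVP in the gas phase (between the molecules of the two sides, each as the data set optimised it on its own). For the way back it gives a reverse barrier of 66.9 kcal/mol in electronic energy at B3LYP-D3/TZVP in the gas phase (above the product as the data set optimised it on its own).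

That leaves the verdicts, item by item. On the barrier: the blind forecast of 44.0 kcal/mol for the barrier in electronic energy at B3LYP-D3/TZVP in the gas phase (above the reactant as the data set optimised it on its own) came out 17.4 kcal/mol too low. On the forming bond: the blind forecast of 2.10 Å for C1-C7 at the transition state came out 0.11 Å too long, which counts as a hit. On the breaking bond: the forecast of 1.95 Å for N3-C1 came out 0.40 Å too long. On the position of the transition state: the blind forecast that the transition state would be central does not hold: this is an early transition state.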